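Notes to self on one saddle point and the several numbers called its barrier. In the alkyne `C[C:7]#[C:5]N(C)C`, C5 bears a dimethylamino group through its nitrogen and C7 bears a methyl group. In `[CH:4]#[N+:9][O-:2]`, C4 bears a single hydrogen, N9 stands between C4 and O2 with a formal positive charge, and O2 carries a formal negative charge. The whole step as drawn: `[CH:4]#[N+:9][O-:2].CN(C)[C:5]#[C:7]C>>CN(C)[c:5]1[o:2][n:9][cH:4][c:7]1C`. The step drawn here, read from left to right, is a 1,3-dipolar cycloaddition of a nitrile oxide to an alkyne.

Two bonds form, C4-C7 and O2-C5. That joins the two ends of one partner to the two alkyne carbons, so C4, N9, O2, C5 and C7 make up a ring of five atoms. In the product the dimethylamino group is still on C5, now bonded to O2, and the methyl group is still on C7, now bonded to C4.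

How high is the climb to this saddle point? And how far does the figure move with the kind of energy, the level and the medium?

Convention for these notes: unless something else is named, barriers are counted from the complex of the two partners and given in electronic energy, in the gas phase, at ωB97M-V/def2-TZVP//B3LYP-D3(BJ)/def2-SVP. For the starting figure, the calculation places a 16.3 kcal/mol barrier in electronic energy above the complex of the two partners at ωB97M-V/def2-TZVP//B3LYP-D3(BJ)/def2-SVP in the gas phase.

Now the kinds of energy, one at a time. Next in line comes a 16.9 kcal/mol barrier in electronic energy with zero-point energy above the complex of the two partners at ωB97M-V/def2-TZVP//B3LYP-D3(BJ)/def2-SVP in the gas phase.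

The enthalpy of activation is the heat that must go in, at constant pressure, to carry the starting point up to the transition state. For this step the value is a 15.7 kcal/mol barrier in enthalpy above the complex of the two partners at ωB97M-V/def2-TZVP//B3LYP-D3(BJ)/def2-SVP in the gas phase.

Free energy is the next stop, and the step has a 19.3 kcal/mol barrier in free energy (harmonic, 1 atm) above the complex of the two partners at ωB97M-V/def2-TZVP//B3LYP-D3(BJ)/def2-SVP in the gas phase. The treatment of the low modes brings an 18.4 kcal/mol barrier in free energy (low modes after Grimme, 1 atm) above the complex of the two partners at ωB97M-V/def2-TZVP//B3LYP-D3(BJ)/def2-SVP in the gas phase. The standard state is the remaining switch, and with the low modes treated as before the entry is an 18.4 kcal/mol barrier in free energy (low modes after Grimme, 1 M) above the complex of the two partners at ωB97M-V/def2-TZVP//B3LYP-D3(BJ)/def2-SVP in the gas phase.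

Next, the same geometries at other levels. Side by side, the barrier in electronic energy above the complex of the two partners in the gas phase, always with the saddle point and the minima on both sides as optimised at B3LYP-D3(BJ)/def2-SVP, comes to 11.7 kcal/mol at B3LYP-D3(BJ)/def2-SVP, 8.7 kcal/mol at B3LYP-D3(BJ)/6-31G(d), 11.4 kcal/mol at B3LYP-D3(BJ)/def2-TZVP, 15.0 kcal/mol at M06-2X/6-31G(d) and 16.3 kcal/mol at ωB97M-V/def2-TZVP.

At B3LYP-D3(BJ)/def2-SVP, in electronic energy, a conductor-like polarizable continuum model of acetonitrile in place of the gas phase lowers the barrier, counted from the complex of the two partners, by 2.4 kcal/mol. Beside that, at B3LYP-D3(BJ)/def2-SVP, in electronic energy, a conductor-like polarizable continuum model of toluene in place of the gas phase lowers the barrier, counted from the complex of the two partners, by 1.2 kcal/mol.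

Where does the step lead?

The step shows a -83.9 kcal/mol reaction energy in electronic energy between the minima at the two ends of the path at ωB97M-V/def2-TZVP//B3LYP-D3(BJ)/def2-SVP in the gas phase.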